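`[cH:2]1c([nH]c(c2c[n:6][n:3]([c:4]12)-[c:8]1[c:5]([Cl:9])ccc[cH:1]1)=O)C[C@H](C)C(F)(F)F`

We begin at the board with the neighbours of N3-C8, and here is the whole molecule: `[cH:2]1c([nH]c(c2c[n:6][n:3]([c:4]12)-[c:8]1[c:5]([Cl:9])ccc[cH:1]1)=O)C[C@H](C)C(F)(F)F`. Next to the axis, N6 is bare, C4 belongs to a fused ring, C1 bears a hydrogen and C5 bears a chlorine. Both geometries and energies were obtained with OrbMol v2, a neural network potential. We read outward from the bond. N3 belongs to a pyrazole ring, which shares C4 and one further carbon with a pyridone ring; that pyridone holds a ring nitrogen bearing a hydrogen, and its carbonyl group lies on the far side of the fused system from N3. C8 belongs to a benzene ring. On the pyridone carbon bonded to C4 stands H2, the atom we watch on that edge. Out on the pyridone, a methylene group leads to a stereocentre carrying a methyl group and a trifluoromethyl group, and we let that chain ride along. What happens here is the passage of two joined aromatic rings through a common plane. Now the drawing leaves us with questions. How far apart do the ring planes lie at each point of the path? Which neighbours meet as the rings pass through? How near do H2 and H1 come, and how near do N6 and Cl9 come? Does the angle at N3 give way, and does the axis itself stretch? How tall is the barrier, and where does the end lie against the start? The potential approximates ωB97M-V/def2-TZVPD. We walk the path with the pyrazole ring held still in front of us and the benzene ring turning about N3-C8. At the start the twist of one ring against the other is about 60°, at the transition state 1°, at the end about 65°. At the transition state C4 faces C1 and N6 faces C5. The dihedral angle C4-N3-C8-C5 measures -179° at the saddle point. On the first edge we write: where C4 passes C1, the nearest approach is H2···H1 at 1.70 Å. On the second edge we write: at the saddle point, where N6 meets C5, N6···Cl9 is down to 2.82 Å. At the transition state the angle N6-N3-C8 comes to 118°; it is 120° at the start and 121° at the end. N3-C8 comes to 1.43 Å in the transition structure, against 1.42 Å at the start and 1.42 Å at the end. That gives us the geometry, and we turn to the energies. Counting starts at the starting form, with gas-phase electronic energy. The path from start to end climbs over a barrier of 13.1 kcal/mol. One initial conformer stands behind the barrier. The end lies 1.1 kcal/mol above the start, and we note 12.0 kcal/mol for the reverse step beside it on the board. The passage with C4 facing C5 was not computed.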